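In the reactant `[CH2:11]=[CH:4][CH2:8][O:7][c:5]1[cH:3][cH:6][cH:10]c(-c2ccc(F)cc2)c1`, the ring carbon C5 carries the ether oxygen O7, and O7 carries the allyl chain, with C8 as its methylene next to oxygen and C4 double-bonded to the terminal methylene C11. On one side of C5 stands C3, which bears hydrogen and no other group. The ring continues from C3 through C6 and C10, both bearing hydrogen, to the carbon with the fluorophenyl group. In the product `[CH2:8]=[CH:4][CH2:11][C@@H:3]1[CH:6]=[CH:10]C(c2ccc(F)cc2)=C[C:5]1=[O:7]`, C3 bears hydrogen and the allyl group, now attached through C11, and C5 is a ketone carbon. Reading across the arrow, C3-C11 forms, O7-C8 breaks, C5-O7 rises to a double bond, C8-C4 rises to a double bond and C4-C11 drops to a single bond. At the saddle point, C3, C5, O7, C8, C4 and C11 form a six-membered ring in a boat shape, and C3-C6 and C6-C10 lie outside that ring. The step drawn here, read from left to right, is a Claisen-type [3,3]-sigmatropic rearrangement of an allyl vinyl or allyl aryl ether, sulfide or amine.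

The saddle point and the minima on both sides were optimised at B3LYP-D3(BJ)/def2-SVP in the gas phase, and each further level is a single point on those structures. How high is the barrier at each level, and how far apart do the numbers lie? As a convention for what comes next, barriers are counted from the reactant at its lowest located minimum; unless something else is named they are given in electronic energy, in the gas phase, at B3LYP-D3(BJ)/def2-SVP.

Take first the level that changes the basis set alone: going from B3LYP-D3(BJ)/def2-SVP to B3LYP-D3(BJ)/def2-TZVP//B3LYP-D3(BJ)/def2-SVP, in electronic energy in the gas phase, lowers the barrier, counted from the reactant at its lowest located minimum, by 2.3 kcal/mol. Next, going from B3LYP-D3(BJ)/def2-SVP to B3LYP/6-31G(d)//B3LYP-D3(BJ)/def2-SVP, in electronic energy in the gas phase, raises the barrier, counted from the reactant at its lowest located minimum, by 1.5 kcal/mol. For the third of these levels, going from B3LYP-D3(BJ)/def2-SVP to M06-2X/6-31G(d)//B3LYP-D3(BJ)/def2-SVP, in electronic energy in the gas phase, raises the barrier, counted from the reactant at its lowest located minimum, by 9.2 kcal/mol.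

Now the barriers themselves, beginning from the level of the optimisation. The starting point is a 38.0 kcal/mol barrier in electronic energy above the reactant at its lowest located minimum at B3LYP-D3(BJ)/def2-SVP in the gas phase. With the basis set changed, the calculation gives a 35.7 kcal/mol barrier in electronic energy above the reactant at its lowest located minimum at B3LYP-D3(BJ)/def2-TZVP//B3LYP-D3(BJ)/def2-SVP in the gas phase. Next stands a 39.5 kcal/mol barrier in electronic energy above the reactant at its lowest located minimum at B3LYP/6-31G(d)//B3LYP-D3(BJ)/def2-SVP in the gas phase. The third level yields a 47.3 kcal/mol barrier in electronic energy above the reactant at its lowest located minimum at M06-2X/6-31G(d)//B3LYP-D3(BJ)/def2-SVP in the gas phase.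

What separates the two sides of the reaction, the allyl ether and the ketone? The level of the optimisation returns a reaction energy in electronic energy between the separate, relaxed molecules of the two sides at B3LYP-D3(BJ)/def2-SVP in the gas phase that comes to 10.0 kcal/mol. The change of basis set brings a reaction energy in electronic energy between the separate, relaxed molecules of the two sides at B3LYP-D3(BJ)/def2-TZVP//B3LYP-D3(BJ)/def2-SVP in the gas phase that comes to 8.9 kcal/mol. Next stands a reaction energy in electronic energy between the separate, relaxed molecules of the two sides at B3LYP/6-31G(d)//B3LYP-D3(BJ)/def2-SVP in the gas phase that comes to 9.6 kcal/mol. The third level yields a reaction energy in electronic energy between the separate, relaxed molecules of the two sides at M06-2X/6-31G(d)//B3LYP-D3(BJ)/def2-SVP in the gas phase that comes to 12.1 kcal/mol.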